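Start with what is drawn. One partner is `[CH3:3][C:10]#[N:9]`: a methyl group, C3, sits directly on the cyano carbon C10, and H3 is one of the methyl hydrogens. The other partner is `C/[CH:1]=[CH:6]\[NH2:2]`: an amino group, N2, sits on the alkene carbon C6, the neighbouring alkene carbon C1 carries a methyl group, and H2 is one of the hydrogens on N2. The products are `[H]/[N:2]=[CH:6]/[CH2:1]C` and `[NH:9]=[C:10]=[CH2:3]`. Two hydrogens change hands. C3-H3 breaks and C1-H3 forms, which moves a hydrogen from carbon to carbon. N2-H2 breaks and H2-N9 forms, which moves a hydrogen from nitrogen to nitrogen. In the drawn skeletons, N2-C6 rises to a double bond, C6-C1 drops to a single bond, C3-C10 rises to a double bond, and C10-N9 drops from a triple to a double bond. The reacting atoms close a ring of eight at the transition state.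

What would one expect from the structures alone? A forecaster reasoned that the two transfers would be unequal, and that their staggering should give a path in two stages over a single transition state. Within the carbon-to-carbon transfer, the forecaster expected C3-H3 to stretch before C1-H3 closes, because C1 was thought to accept the hydrogen only once the alkene had been used up. The forecaster judged the cumulated product to be less stable than the starting nitrile, so it expected an uphill step and a late transition state. The forecaster reasoned that such a hydrogen shift between carbons, with no charge to help it, should cost a great deal of energy.

Two conventions are needed for the walk along the path. On words: by bond order is meant the Wiberg bond order in the IAO basis, by charge the IAO charge. On energies: unless something else is named, an energy here is an electronic energy at B3LYP-D3(BJ)/def2-SVP in the gas phase, and a barrier is counted from the complex of the two partners.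

Look at the reactant end, where both hydrogens still sit on their original atoms and the question is where the receiving atoms stand: at 1% of the stretch of the path in which the bonds change the electronic energy at B3LYP-D3(BJ)/def2-SVP in the gas phase is 10.1 kcal/mol above the complex of the two partners, with C1-H3 at 1.99 Å (bond order 0.05), H2-N9 at 1.96 Å (0.05), C3-H3 at 1.12 Å (0.86), N2-H2 at 1.01 Å (0.86).

Where does the top of the climb come? The calculation says that the transition state lies at 42% of the stretch of the path in which the bonds change. On that position: the blind forecast that the transition state would be late does not hold: judged by how far the bond changes have come, the transition state is central.

How high is it? The calculation gives a barrier of 38.4 kcal/mol in electronic energy above the complex of the two partners at B3LYP-D3(BJ)/def2-SVP in the gas phase. Single points on the same geometries give a barrier of 45.3 kcal/mol in electronic energy above the complex of the two partners at ωB97M-V/def2-TZVP//B3LYP-D3(BJ)/def2-SVP in the gas phase. On the height: the blind forecast of 42.0 kcal/mol for the barrier in electronic energy above the complex of the two partners at B3LYP-D3(BJ)/def2-SVP in the gas phase came out 3.6 kcal/mol too high.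

Now to the sequence of the four bonds to hydrogen. For the carbon-to-carbon hydrogen, C3-H3 is half changed at 27% of the stretch of the path in which the bonds change, and C1-H3 is half changed at 28% of that stretch. For the pair within that transfer: the blind forecast that C3-H3 would change before C1-H3 along the path does not hold: along the path C3-H3 and C1-H3 change together. Comparing the two transfers, along the path C3-H3 changes before N2-H2, and along the path H2-N9 lags behind C1-H3.

The next thing to look at is the product side of the top, where H2 and its two nitrogens deserve attention, with H3 as a check: at 75% of the stretch of the path in which the bonds change the electronic energy at B3LYP-D3(BJ)/def2-SVP in the gas phase is 33.6 kcal/mol above the complex of the two partners, with C1-H3 at 1.11 Å (bond order 0.86), H2-N9 at 1.25 Å (0.49), C3-H3 at 2.21 Å (0.05), N2-H2 at 1.34 Å (0.39).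

What remains is the overall profile: the blind forecast that the path would run in two stages does not hold: the path has a single stage.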